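Which bonds are made and which are lost between the two sides of the step `c1cc([C:4](c2ccoc2)=[O+:5][O-:6])co1.C[OH:9]>>C[O:9][C:4](c1ccoc1)(c1ccoc1)[O:5][OH:6]`? The step drawn here, read from left to right, is an addition of the O-H bond of a single water or alcohol molecule across a carbonyl oxide, computed in the gas phase.

The reacting carbon, C4, carries two furan rings and no hydrogen. Each ring has five members, four carbons and one oxygen, and each is joined to C4 through a ring carbon with no bond to the ring oxygen. C4 is doubly bonded to O5, which bears a formal positive charge, and O5 is singly bonded to the terminal O6, which bears a formal negative charge. The partner is methanol: its oxygen, O9, carries a methyl group and the hydrogen H9. The product is a single neutral molecule, a hydroperoxide. Its C4 carries four substituents: the two furan rings, a methoxy group through O9, and the hydroperoxy chain through O5, which ends in O6 and H9. Two bonds are new on the product side: C4-O9, which joins the methanol oxygen to the carbon of the carbonyl oxide, and O6-H9, which caps the terminal oxygen. One bond is gone, O9-H9, and H9 passes from O9 to O6. C4-O5 drops to a single bond.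

Electronic energies in the gas phase are used throughout; both levels are run on one set of geometries, from B3LYP-D3(BJ)/def2-SVP; reaction energies are differences between the separate, relaxed molecules of the two sides. For this step the calculation gives a reaction energy of -38.5 kcal/mol at M06-2X/def2-TZVP and of -38.2 kcal/mol at ωB97M-V/def2-TZVP; that is a shift of +0.3 kcal/mol. Within the class, over 124 counted steps, the shift has a median of +1.6 kcal/mol, eight of ten from +0.6 kcal/mol to +2.2 kcal/mol; this step, one of those counted, lies under that span. For a further step in this class, the reaction energy at ωB97M-V/def2-TZVP is estimated as the one at M06-2X/def2-TZVP plus 1.6 kcal/mol, allowing 1.0 kcal/mol (how far that span reaches from its median); such a margin covers the move from one level to the other and says nothing of the error left at the second; the margin, 1.0 kcal/mol, is more than half of the median's 1.6 kcal/mol: the rule tells which way the reaction energy shifts rather than by how much. Worked on this step, -38.5 kcal/mol plus 1.6 kcal/mol makes -36.9 kcal/mol; at ωB97M-V/def2-TZVP the calculation gives -38.2 kcal/mol, a gap of 1.3 kcal/mol, outside the margin; the rule aside, only 0.3 kcal/mol separates the value at M06-2X/def2-TZVP from the value at ωB97M-V/def2-TZVP: the estimate lies further off than that.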